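Which groups sit on or next to the reacting atoms? The reaction as drawn is `FC(F)(F)c1cccc(C[S:8][O:4][CH2:9][C:6]#[CH:7])c1>>FC(F)(F)c1cccc(C[S@@:8]([CH:7]=[C:6]=[CH2:9])=[O:4])c1`. The step drawn here, read from left to right, is a [2,3]-sigmatropic rearrangement of a propargylic sulfenate to an allenyl sulfoxide.

What does the reactant hold? The sulfur atom S8 has two single bonds, one to O4 and one to an unlabelled methylene group. That methylene group stands on a benzene ring, and the trifluoromethyl group sits on the same ring, meta to it. This aryl part holds no reacting atom. O4 is bonded to C9, a methylene carbon bearing two hydrogens. C9 is bonded to C6, and C6 is joined by a triple bond to C7, the terminal carbon, which bears one hydrogen.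

Which bonds change? S8 and C7 share no bond in the reactant, and C7-S8 forms in this step. C9-O4 breaks. C6-C9, drawn as a single bond in the reactant, rises to a double bond. O4-S8, also drawn as a single bond there, rises to a double bond. C7-C6 is drawn as a triple bond on the left of the arrow and as a double bond on the right.

What do the reacting atoms make at the saddle point? S8, O4, C9, C6 and C7 form a ring of five atoms there.

What is new in the product `[CH2:9]=[C:6]=[CH:7][S@@:8](=[O:4])Cc1cccc(C(F)(F)F)c1`? S8 bears a double bond to O4 and a new bond to C7, and it keeps its methylene link to the aryl part. The chain of C7, C6 and C9 is an allene, with C9 as a methylene end. The product is drawn with one configuration at sulfur.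

The geometries come from B3LYP-D3(BJ)/def2-SVP; the barriers, electronic energies in the gas phase, count from the reactant at its lowest located minimum.

24.1 kcal/mol at B3LYP/def2-SVP, 22.0 kcal/mol at B3LYP-D3(BJ)/def2-SVP: this step's barrier moves by -2.1 kcal/mol between the two. In its class, 42 steps computed alike, the same change comes to -2.3 kcal/mol in the median and to between -4.0 kcal/mol and -0.5 kcal/mol in eight of ten: this step lies inside that span. What to allow for on a next step of this class computed alike: 1.8 kcal/mol around the barrier at B3LYP/def2-SVP with the class's median added, as in eight of ten or more of these steps. For this step the sum is 21.8 kcal/mol and the barrier at B3LYP-D3(BJ)/def2-SVP 22.0 kcal/mol: 0.2 kcal/mol apart, within the allowance; taken as it is, the barrier at B3LYP/def2-SVP misses that at B3LYP-D3(BJ)/def2-SVP by 2.1 kcal/mol; this step is itself among the 42 steps counted.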